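`Cc1cc(C(C)C)c[c:8]([N:3]=[N+:2]=[N-:4])[n:7]1`

As drawn, the azide group sits on C8, and C8 is bonded to the ring nitrogen N7. The ring carbon on the other side of N7 carries a methyl group, and the isopropyl group stands on the ring carbon opposite N7. The step is written `Cc1cc(C(C)C)c[c:8]([N:3]=[N+:2]=[N-:4])[n:7]1>>Cc1cc(C(C)C)c[c:8]2[n:3][n:2][n:4][n:7]12`. As drawn, from left to right, this step is an azide-tetrazole ring closure. The new bond is N7-N4, which joins the terminal azide nitrogen N4 to the ring nitrogen. The product carries a five-membered ring fused to the six-membered ring.

From these structures, one would expect N7 to supply its in-plane lone pair to N4 as the azide bends. The forecaster reasoned that the methyl and isopropyl groups would raise the electron density at N7. It concluded that they should lower the barrier relative to the unsubstituted parent. The forecaster argued that the new nitrogen-nitrogen bond and the tetrazole ring would be offset by what the azide and the six-membered ring would give up. It reasoned that the donating groups would tip this balance toward the closed form, so that the step should release energy.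

How high does the saddle point lie above the azide? One convention applies to what comes next: unless the sentence names something else, read every energy as electronic energy at ωB97M-V/def2-TZVP on geometries from B3LYP-D3(BJ)/def2-SVP in the gas phase and every barrier as measured from the minimum at the reactant end of the path. The calculation arrives at a 19.3 kcal/mol barrier at ωB97M-V/def2-TZVP//B3LYP-D3(BJ)/def2-SVP in the gas phase, in electronic energy, above the minimum at the reactant end of the path. The blind forecast of 22.0 kcal/mol for the barrier in electronic energy above the minimum at the reactant end of the path at ωB97M-V/def2-TZVP//B3LYP-D3(BJ)/def2-SVP in the gas phase was 2.7 kcal/mol too high.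

What do other levels give for the same structures? One set of structures, the saddle point and the minima on both sides as optimised at B3LYP-D3(BJ)/def2-SVP, gives a barrier in electronic energy above the minimum at the reactant end of the path in the gas phase of 19.4 kcal/mol at B3LYP-D3(BJ)/def2-SVP, 21.6 kcal/mol at M06-2X/6-311+G(d,p), 20.8 kcal/mol at ωB97X-D/def2-SVP and 19.3 kcal/mol at ωB97M-V/def2-TZVP. The comparison can also be stated from the level that supplied the geometries. In electronic energy in the gas phase, the change from B3LYP-D3(BJ)/def2-SVP to M06-2X/6-311+G(d,p)//B3LYP-D3(BJ)/def2-SVP raises the barrier, counted from the minimum at the reactant end of the path, by 2.2 kcal/mol. Likewise, in electronic energy in the gas phase, the change from B3LYP-D3(BJ)/def2-SVP to ωB97X-D/def2-SVP//B3LYP-D3(BJ)/def2-SVP raises the barrier, counted from the minimum at the reactant end of the path, by 1.4 kcal/mol.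

There remains the question of where the step leads. The geometry level returns a -1.0 kcal/mol reaction energy at B3LYP-D3(BJ)/def2-SVP in the gas phase, in electronic energy, between the minima at the two ends of the path. The closure carries a -6.3 kcal/mol reaction energy at ωB97M-V/def2-TZVP//B3LYP-D3(BJ)/def2-SVP in the gas phase, in electronic energy, between the minima at the two ends of the path. On the energy of the closed form, the blind forecast of -3.0 kcal/mol for the reaction energy in electronic energy between the minima at the two ends of the path at ωB97M-V/def2-TZVP//B3LYP-D3(BJ)/def2-SVP in the gas phase was 3.3 kcal/mol too high.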